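The forecaster in this case had the structures in view, together with the bonds that change, the level and the medium; it had none of the numbers of the calculation. The reaction as drawn is `O=C(c1cccc([C:8](=O)[O-:1])n1)N1CCCCC1.Fc1ccc([CH2:2][Br:5])cc1>>O=C(c1cccc([C:8](=O)[O:1][CH2:2]c2ccc(F)cc2)n1)N1CCCCC1.[Br-:5]`. As drawn, the step is an SN2 attack on an alkyl halide by a carboxylate. The substrate carries its carboxylate on C8, and O1 is the oxygen that bonds to C2. In the fluorobenzyl bromide, C2 is the methylene carbon between the fluorinated ring and Br5. O1-C2 forms and C2-Br5 breaks. One product holds an ester group, and the other is bromide. OrbMol v2, a neural network potential, gave the structures and energies.

The forecaster reasoned that the charge of the carboxylate was shared between two oxygens, and that this would temper its attack. It reasoned that the electron-poor ring and the amide group would stabilise that charge further. The forecaster argued that the anion was unsolvated and should attack the more easily for it. It reasoned that contacts between the two partners would be partly given up at the transition state, and that this would add to the barrier. The forecaster expected the ring at C2 to help by conjugation with that carbon. For the geometry, the forecaster reasoned that a clearly exothermic step should give a transition state slightly on the early side. It argued that a benzylic carbon would tolerate long partial bonds. The forecaster expected C2-Br5 to be stretched beyond its length in the reactant, and it expected O1-C2 to stay clearly beyond the length of an ordinary ester bond.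

For what comes next, barriers start at the complex of the two partners and are given as gas-phase free energy (Grimme, 1 atm), unless said otherwise. The calculation assigns the step a 16.3 kcal/mol barrier. Only one starting conformer was followed. The blind forecast of 12.5 kcal/mol for the barrier proved 3.8 kcal/mol too low.

For the structure at the saddle point, GFN2-xTB supplied the Wiberg bond orders and the charges. The substrate has given up charge at the transition state, and the fluorobenzyl bromide has taken up charge at the transition state. Around C2 the geometry shows an angle O1-C2-Br5 of 163° at the transition state. The optimised structure has a bond order of 0.31 for O1-C2 at the transition state and a bond order of 0.46 for C2-Br5. On the carboxylate side of O1, the same structure carries a bond order of 1.32 for C8-O1.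

The bond that breaks appears with C2-Br5 measuring 1.98 Å at the reactant end of the path and C2-Br5 measuring 2.54 Å at the transition state. The forecast of 2.35 Å for C2-Br5 proved 0.19 Å too short. The new bond shows up with O1-C2 measuring 1.45 Å at the product end of the path and O1-C2 measuring 2.02 Å at the transition state. The forecast of 2.05 Å for O1-C2 proved 0.03 Å too long, which counts as a hit. The potential stands in for ωB97M-V/def2-TZVPD.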